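As drawn in `C#C[CH2:3][NH:8][CH:7]=O>>[H]/[N:8]=[CH:3]/C#C.O=[CH2:7]`, the reactant is a formamide: a formyl group sits on N8, and next to N8 stands C3, a methylene carbon that bears the ethynyl group. A carbon-hydrogen bond forms, a carbon-hydrogen bond breaks, a carbon-nitrogen bond breaks and a carbon-nitrogen single bond becomes a double bond: this pattern the step shares with the other members of its class, steps that start from one molecule, all from two public data sets, all recomputed at one level. Of a structure only the changing bonds, and which of them have an atom in common, decide on membership; 10 non-hydrogen atoms is the largest member's size. Besides the ethynyl group and N8, C3 holds two hydrogens, one of them H3. N8 holds one hydrogen, and the formyl carbon C7 holds one hydrogen and a doubly bonded oxygen. As drawn, H3 stands three bonds from C7, by way of C3 and N8. This hydrogen changes partner: C3-H3 breaks and C7-H3 forms. C7-N8 also breaks, and this cleavage splits the one molecule into two. N8-C3 rises to a double bond. At the saddle point the reacting atoms C3, H3, C7 and N8 form a ring of four atoms. Of the six non-hydrogen atoms of the reactant, four end up in the imine `[H]/[N:8]=[CH:3]/C#C`, where N8 bears one hydrogen and C3 bears one hydrogen beside the ethynyl group. The other two make up formaldehyde, `[CH2:7]=O`, whose carbon C7 now bears two hydrogens, the former H3 among them. In this class one molecule passes through the saddle point; level, geometries and harmonic frequencies: B3LYP-D3(BJ)/def2-SVP; an ideal gas, 298.15 K, 1 atm; barriers count from the minimum at the reactant end of the path. The Gibbs free energy of activation is the electronic barrier plus the changes in zero-point energy and thermal enthalpy, plus the entropy term, which is minus the temperature times the change in entropy. In free energy the barrier of this step reads 85.3 kcal/mol, in electronic energy 89.2 kcal/mol: they differ by the correction, -3.9 kcal/mol. 83 steps of the class are counted: their median correction is -3.5 kcal/mol, and four of five run from -5.1 kcal/mol to -2.4 kcal/mol; this step's correction lies inside that range. Taking 3.5 kcal/mol off the electronic barrier of each of these steps gave the one in free energy to within 1.6 kcal/mol in at least four cases in five: the margin to keep. The rule's answer for this step is 85.7 kcal/mol, the calculated barrier 85.3 kcal/mol; they part by 0.4 kcal/mol: inside the margin.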